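Drawn out, `O=[C:5]=[CH2:7].[H]/[O+]=[N:13]\[NH:6][O-:14]>>O=[C:5]1[O:14][NH:6][N:13](O)[CH2:7]1` is the first reaction and `O/[CH:12]=[N:11]/[CH3:10].N/[CH:1]=[CH:4]\N>>N[CH:1]([CH2:4]N)[CH:12](O)[N:11]=[CH2:10]` is the second reaction.

The first reaction begins with ketene and a charged chain. Ketene is a line of three heavy atoms held by double bonds: a methylene end, C7, doubly bonded to C5, and C5 doubly bonded to an oxygen.

The partner is an unbranched chain of four heavy atoms. At one end sits an oxygen that bears a hydrogen and a formal positive charge, and this oxygen is double-bonded to N13. N13 is joined to N6, which bears a hydrogen of its own. N6 is joined to O14, the other end of the chain, and O14 carries a formal negative charge.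

Two bonds form in this reaction, C5-O14 and C7-N13. The two carbons of ketene are thereby tied to the two ends of the stretch from N13 to O14. C7-C5 drops to a single bond, and so does the bond between N13 and the hydrogen-bearing oxygen. Each pair of atoms bonded on the left is still bonded on the right. At the transition state the reacting atoms form a ring of five atoms.

What stands at the end is a ring. Going round from C5, one meets O14, N6, N13 and C7, and C7 is bonded back to C5: five ring atoms. Both formal charges are gone from the drawing. N13 now carries a hydroxy group, N6 keeps its hydrogen, and C7 is a methylene group inside the ring. C5 ends with bonds to O14, to C7 and, still double, to its outer oxygen.

The level is ωB97M-V/def2-TZVP on geometries from B3LYP-D3(BJ)/def2-SVP in the gas phase throughout; each barrier is counted from the separated molecules. A frequency calculation at B3LYP-D3(BJ)/def2-SVP gives the zero-point and thermal terms; the temperature is 298.15 K. From electronic energy to free energy, the first reaction's barrier in kcal/mol reads 44.2 (electronic energy), 44.6 (zero-point energy added), 44.0 (enthalpy), 55.4 (free energy, harmonic, 1 atm), 53.9 (free energy, low modes after Grimme, 1 M).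

The second reaction begins with a chain of four heavy atoms and a diamino alkene. In the chain, C10 is a methyl carbon, and H10 is one of its three hydrogens. C10 is joined to N11, N11 is doubly bonded to C12, and C12 bears a hydroxy group and one hydrogen. The partner has a double bond between C1 and C4, and each of these carbons bears an amino group and one hydrogen.

Hydrogen H10 leaves C10 and arrives on C4: C10-H10 breaks and H10-C4 forms. C12-C1 forms in the same step, and it is the one new bond between heavy atoms. C4-C1 and C12-N11 each drop to a single bond, and C10-N11 rises to a double bond. N11 keeps its two neighbours, C10 and C12, and the double bond passes from the one side of it to the other. The hydroxy group and the two amino groups stay as drawn. At the transition state the reacting atoms H10, C10, N11, C12, C1 and C4 form a ring of six atoms.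

The drawn product is an open chain, with no ring and no formal charge. Its backbone runs from C10 through N11 and C12 to C1 and on to C4. C10 is now a methylene end, C12 keeps its hydroxy group, C1 and C4 keep their amino groups, and C4 bears the former H10.

From electronic energy to free energy, the second reaction's barrier in kcal/mol reads 41.7 (electronic energy), 42.1 (zero-point energy added), 40.6 (enthalpy), 55.5 (free energy, harmonic, 1 atm), 53.3 (free energy, low modes after Grimme, 1 M). At 298.15 K a move of the standard state from 1 atm to 1 M takes 1.9 kcal/mol (RT ln 24.46) off both free-energy barriers: two molecules become one saddle point in each reaction. What is left of the last step once the standard state is set aside, +0.4 in the first reaction and -0.3 kcal/mol in the second, is the low modes' treatment after Grimme.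

Across the drawings some features recur. Each reaction makes two new bonds, and in each a carbon-carbon double bond ends up single. In the first reaction that bond is C7-C5 in ketene. In the second reaction it is C4-C1 in the diamino alkene. Both drawings hold nitrogen and oxygen beside carbon.

The ends look different. One drawing ends in a ring of five atoms with a nitrogen-nitrogen link and a nitrogen-oxygen link in it. The other ends in an open chain with a carbon-nitrogen double bond at its methylene end. Formal charges appear in the partner of ketene alone.

Bonds to hydrogen sit differently as well. In the first reaction the hydrogens on C7, on N6 and on the outer oxygen stay where they are drawn. In the second reaction the drawing carries H10 from C10 to C4.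

Side by side, in the second reaction a hydrogen is among the atoms whose bonds form or break, in the first reaction none is; both start from two molecules and end as one; the two are paired because their electronic barriers lie within 5.0 kcal/mol, their heavy atoms within three, they share no molecule and are not of one class. In electronic energy the first reaction's barrier is the higher by 2.5 kcal/mol; in free energy (low modes after Grimme, 1 M) the two lie within 1.0 kcal/mol of each other: the gap has closed to within that mark. Step by step, the first reaction's barrier less the second's changes by 0.0 with zero-point energy, by +0.9 on the way to enthalpy, by -3.5 on the way to free energy and by +0.7 kcal/mol in the last step: together -1.9 kcal/mol, from +2.5 kcal/mol in electronic energy to +0.6 kcal/mol in free energy (low modes after Grimme, 1 M); a plus raises the first reaction's barrier against the second's. The largest of the four parts is that of the step to free energy; in 42 of every 100 pairs of this kind (a hydrogen at the changing bonds in one reaction alone; both from two molecules to one) chosen as this one is, computed alike, in which one step leads at all, the same step leads; the parts of the step to free energy and of the step to enthalpy have opposite signs. From enthalpy to free energy (harmonic, 1 atm) the second reaction's barrier shifts by +14.9 and the first reaction's by +11.4 kcal/mol; 3.5 kcal/mol lies between the two steps, and the higher one is the second reaction's. The first reaction: translation +10.6, rotation +4.3, vibrations -3.5 kcal/mol: together the step of +11.4 kcal/mol from enthalpy to free energy (harmonic, 1 atm). The second reaction's step from enthalpy to free energy (harmonic, 1 atm), +14.9 kcal/mol, by its parts: +10.7 from translation, +5.3 from rotation, -1.1 kcal/mol from vibrations. The gap between the two steps comes from the vibrations, 2.4 kcal/mol, and, the same way, from the motion of whole molecules (translation and rotation), 1.1 kcal/mol; the larger of the two differences comes from the vibrations in 17 of 100 pairs of this kind in which this step leads. In 67 of 100 pairs of this kind the zero-point step is the lower where a hydrogen is among the atoms whose bonds form or break; in this pair the two zero-point steps are about the same; here every pair of the kind is counted, whichever step leads, and only the two zero-point steps are compared.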